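`C[N:8]1[C:1](=[O:10])[C:5](=[O:3])[CH:7]=[C:4]1c1ccc(C=O)cc1`

The bonds to watch are N8-C1 and C1-C5 in this reaction: `C[N:8]1[C:1](=[O:10])[C:5](=[O:3])[CH:7]=[C:4]1c1ccc(C=O)cc1>>C/[N:8]=[C:4](\c1ccc(C=O)cc1)[CH:7]=[C:5]=[O:3].[C-:1]#[O+:10]`. Both of them break, and they are the only two bonds that go. No bond forms between atoms that were apart in the reactant; every other change is a change of order along a bond that already exists.

Look at the reactant as a chemist draws it. It is a five-membered ring of N8, C1, C5, C7 and C4. N8 carries a methyl group. C1 is a carbonyl carbon bearing O10, C5 is a carbonyl carbon bearing O3, and C1-C5 joins these carbonyl carbons directly. C7 carries one hydrogen and is double-bonded to C4, and C4 carries the aryl ring with its aldehyde group in the para position. Nothing in that aryl ring or its aldehyde group changes.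

Cut N8-C1 and C1-C5, and C1 comes away with O10 as carbon monoxide, so the ring is gone and an open chain remains. The chain runs N8, C4, C7, C5, O3. N8 no longer has its bond to C1, and N8-C4 rises to a double bond, which gives an imine. C7-C4 drops to a single bond. C5-C7 rises to a double bond, and with O3 doubly bonded to C5, that end of the chain is a ketene. How high is the pass from the ring to the open chain and carbon monoxide?

No structure was relaxed in a solvent: each number there rests on single points at the gas-phase geometries and is set against the gas phase; energies are electronic, at B3LYP-D3(BJ)/def2-SVP, the barrier counted from the minimum at the reactant end of the path; 0.5 kcal/mol or less counts as about the same. For this ring opening with release of carbon monoxide, the calculation finds a barrier of 45.0 kcal/mol in the gas phase. The atom that departs is C1, bonded to N8, C5 and O10 as drawn. The conductor-like model raises the barrier by 5.3 kcal/mol in acetonitrile and raises it by 2.8 kcal/mol in toluene. SMD raises the barrier by 7.0 kcal/mol in acetonitrile and raises it by 4.6 kcal/mol in toluene. In the open chain, C5 carries O3 and C7 and nothing else. The two continuum models part most for toluene: SMD gives a barrier 1.8 kcal/mol higher than the conductor-like model. C4 keeps the aryl ring and N8 keeps the methyl group. By charge is meant the IAO charge. The labelled atoms are the ring atoms N8, C1, C5, C7 and C4 and the carbonyl oxygens O10 and O3; at them N8-C1 and C1-C5 break, while N8-C4, C1-O10, C5-C7 and C7-C4 change in bond order, and C5-O3, drawn double on both sides, changes only in its computed order. At the transition state the labelled atoms bear 0.13 e less charge, signs aside, than at the reactant end of the path. In every 100 steps computed alike whose labelled atoms bear over 0.10 e less charge, signs aside, at the transition state, acetonitrile in the conductor-like model lowers the barrier in 31, raises it in 34 and leaves it about the same in 35: this step belongs to the 34 with the higher barrier; in SMD acetonitrile raises this step's barrier.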